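The bonds to be broken and made are read from the reaction as drawn, `O=[S@:3]1[O:1][CH2:4][CH:2]=[CH:8][C@@H:5]1c1ncco1>>O=[S:3]=[O:1].c1coc(/[CH:5]=[CH:8]/[CH:2]=[CH2:4])n1`: C5-S3 and C4-O1 break, and no pair of atoms that is unbonded on the left is joined on the right. As drawn, from left to right, this step is a retro-hetero-Diels-Alder loss of sulfur dioxide from a sultine to a diene. The sultine on the left is a ring of six atoms, in the order S3, O1, C4, C2, C8, C5. S3 carries a second oxygen outside the ring, drawn double. C4 is a methylene carbon, bonded to O1 and C2. C2 and C8 each bear one hydrogen and share the one carbon-carbon double bond of the ring. C5 bears one hydrogen and an oxazole ring, joined through the oxazole carbon that stands between its nitrogen and its oxygen. S3 and C5 are stereocentres, each with its configuration specified in the drawing. On the right stand two molecules. One is sulfur dioxide, in which S3 holds O1 and the second oxygen, and O1-S3 rises to a double bond. The other is an open-chain diene of four carbons, with a methylene end at C4 and the oxazole ring at C5. C2-C4 rises to a double bond, C5-C8 rises to a double bond, and C8-C2 drops to a single bond. The new double bond at C5 is drawn trans. A reaction energy is the difference between the separate, relaxed molecules of the two sides; only the level of the energy changes: the geometries are those of B3LYP-D3(BJ)/def2-SVP; the comparison is of electronic energies in the gas phase. The reaction energy of this step is 4.1 kcal/mol at M06-2X/def2-TZVP, 2.8 kcal/mol at ωB97M-V/def2-TZVP, a shift of -1.3 kcal/mol. In this class, with 326 steps counted, the same change of level shifts the reaction energy by -2.0 kcal/mol in the median, by -2.5 kcal/mol to -1.1 kcal/mol in eight of ten; this step is among those counted and lies inside that span. As to a further step of the class, the reaction energy at ωB97M-V/def2-TZVP is estimated as the one at M06-2X/def2-TZVP less 2.0 kcal/mol; the margin is 0.9 kcal/mol (how far the span above reaches from its median); it is the shift's spread that the margin measures: how near either level comes to the true value is another matter. This step by the rule: 4.1 kcal/mol less 2.0 kcal/mol comes to 2.1 kcal/mol; the value computed at ωB97M-V/def2-TZVP is 2.8 kcal/mol, 0.7 kcal/mol away, inside the margin.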